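A: The problem as set. Take the step `[H]/[O+:2]=[C-:1]\[CH2:9][C:4](=C)C>>C=[C:4](C)[C:1]([OH:2])=[CH2:9]`. How high is the barrier above the reactant, and what are the C1-C4 and C4-C9 distances at the transition state? Bond orders (Wiberg, IAO basis) and IAO charges are ours, at B3LYP-D3(BJ)/def2-SVP on the geometries of the RGD1 data set. The saddle point and the energies are that set's own: electronic energies at B3LYP-D3/TZVP in the gas phase, each side as the set optimised it. The set assigned the saddle point to this reaction with a trained classifier, and it reports no path followed from it at a DFT level.

B: Read the structures for me.

A: In the reactant C1 carries the hydroxyl oxygen O2 and the methylene carbon C9, and C9 carries C4, which bears a methyl group and a terminal methylene group. In the product C4 sits on C1. So C1-C4 forms and C4-C9 breaks. The three reacting atoms make a three-membered ring at the saddle point.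

B: What would one expect for the height?

A: The forecaster reasoned that O2 feeds a lone pair into the empty orbital on C1, and that this should stabilise the reactant and make C1 a poorer acceptor. Against that, it thought an unsaturated carbon should migrate better than a saturated one, because its pi system could interact with that empty orbital. The methyl group on C4 was expected to help with any charge there. The forecaster concluded that the barrier should lie somewhat below that of a hydrogen shift.

B: And the triangle?

A: The forecaster expected a strongly downhill step and an early transition state. The breaking bond should then be only moderately stretched, and the forming contact should still be the longer of the two.

B: Now the computed energies.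

A: The calculation finds a 31.2 kcal/mol barrier above the reactant. The blind forecast of 20.0 kcal/mol for the barrier lies 11.2 kcal/mol under the calculated value.

B: What of the two sides?

A: The step has a reaction energy that comes to -46.3 kcal/mol. The way back faces a reverse barrier above the product that comes to 77.5 kcal/mol.

B: The geometry, then.

A: The optimised saddle point shows lengths of 1.71 Å for C1-C4 and 1.77 Å for C4-C9 at the transition state. For the new bond, the forecast of 1.95 Å for C1-C4 is 0.24 Å longer than the calculated value. On the bond that breaks: the forecast of 1.75 Å for C4-C9 is 0.02 Å shorter than the calculated value and counts as a hit.

B: How far has each changed in bond order?

A: C1-C4 has made 59% of its change in bond order, and C4-C9 has made 39% of its change in bond order.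

Answer: a barrier of 31.2 kcal/mol above the reactant at B3LYP-D3/TZVP; C1-C4 at 1.71 Å and C4-C9 at 1.77 Å at the transition state.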